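`C=C/[CH:9]=[CH:8]\[CH:3]=[CH:4]/[CH2:7]c1ccc(F)cc1>>C=C[CH2:9]/[CH:8]=[CH:3]\[CH:4]=[CH:7]\c1ccc(F)cc1` and `C=C/[CH:9]=[CH:8]\[CH:3]=[CH:4]/[CH2:7]Cc1ccccc1>>C=C[CH2:9]/[CH:8]=[CH:3]\[CH:4]=[CH:7]\Cc1ccccc1`.

The two reactions drawn here belong to one class: read from left to right, each is a [1,5]-sigmatropic hydrogen shift.

Same in the 4-fluorophenyl member and the benzyl member: the whole reacting frame. Each reactant is an open chain of seven carbons with three conjugated carbon-carbon double bonds. A terminal vinyl group hangs on C9, C8-C9 and C4-C3 are the other two double bonds, C3-C8 is the single bond joining them, and C7-C4 links the saturated carbon C7 to the end of the triene. H7 starts on C7. The drawn change: H7-C7 breaks and H7-C9 forms, so H7 ends up at the far end of the five-carbon stretch C7, C4, C3, C8, C9. In the same step, C7-C4 and C3-C8 each rise to a double bond, while C4-C3 and C8-C9 each drop to a single bond.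

The one difference is the group on C7. The 4-fluorophenyl member has a benzene ring bonded straight to C7, with fluorine para to that bond. The benzyl member has a methylene carbon on C7, and that carbon carries a phenyl ring. Either way the group sits directly on a reacting atom: C7 is the carbon whose bond to H7 breaks. Each product is a diene with the group on its C7 end, and C9, now a saturated carbon holding the former H7, links that diene to the vinyl group.

The kind of energy and the medium stay the same throughout: electronic energy, in the gas phase; either member's barrier starts from the reactant at its lowest located minimum; each structure is the one optimised at B3LYP-D3(BJ)/def2-SVP, whatever the level of its energy; which barrier is the lower is said only for gaps over 1.0 kcal/mol.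

The barriers at B3LYP-D3(BJ)/def2-SVP are 35.9 kcal/mol for the 4-fluorophenyl member and 41.3 kcal/mol for the benzyl member; between the two lies a gap of 5.4 kcal/mol, the 4-fluorophenyl member being the lower.

The 4-fluorophenyl member's barrier stands at 39.0 kcal/mol and the benzyl member's at 43.1 kcal/mol at ωB97M-V/def2-TZVP, a gap of 4.1 kcal/mol with the 4-fluorophenyl member as the lower.

Going from B3LYP-D3(BJ)/def2-SVP to ωB97M-V/def2-TZVP, the barrier of the 4-fluorophenyl member moves by +3.1 kcal/mol, that of the benzyl member by +1.8 kcal/mol; with its sign, as the benzyl member's barrier less the 4-fluorophenyl member's, the gap reads +5.4 kcal/mol and then +4.1 kcal/mol: a move of 1.3 kcal/mol.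

Over 146 counted pairs, made of 105 reactions of this class, the median size of a barrier's move is 2.5 kcal/mol, that of a gap's move 0.6 kcal/mol; 0.9 kcal/mol or less is the move of eight gaps in ten; 58 of the pairs have a gap that is called at B3LYP-D3(BJ)/def2-SVP: at ωB97M-V/def2-TZVP the order is kept in 43 of these, turned round in none and too close to call in 15; this pair is among those counted.

If a further pair of this class is in question, the gap at ωB97M-V/def2-TZVP is usually found within 0.9 kcal/mol of the gap at B3LYP-D3(BJ)/def2-SVP; the barriers themselves move at least twice as far: 2.5 kcal/mol in the median against 0.6 kcal/mol; these numbers are on the change of level alone, not on how true either level is.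

With 1.3 kcal/mol, the move of this pair's gap lies beyond the allowance of 0.9 kcal/mol; the 4-fluorophenyl member has the lower barrier at B3LYP-D3(BJ)/def2-SVP and at ωB97M-V/def2-TZVP alike: the order holds.

How often such an estimate holds was counted on some computed cases of the class; for further cases it may hold less often.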